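`C[O:4][C:6]CC(F)F.C[SiH3:7]`

Which of C6-Si7, C6-H7 and Si7-H7 are made, and which broken, in `C[O:4][C:6]CC(F)F.C[SiH3:7]>>C[O:4][C@@H:6](CC(F)F)[SiH2:7]C`? The step drawn here, read from left to right, is an insertion of a singlet carbene into the Si-H bond of a hydrosilane.

What are the two molecules on the left? One, `C[O:4][C:6]CC(F)F`, is the carbene: C6 has two neighbours, O4 with its methyl group and a methylene group, and that methylene group leads on to a carbon bearing two fluorines and one hydrogen. The other, `C[SiH3:7]`, is methylsilane: Si7 bears a methyl group and three hydrogens, H7 among them.

What changes between the two sides? C6-Si7 forms and C6-H7 forms. Si7-H7 breaks, as H7 passes from Si7 to C6.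

What stands on the right? The one product is `C[O:4][C@@H:6](CC(F)F)[SiH2:7]C`. Its C6 has four different neighbours, O4, Si7, the former H7 and the methylene carbon, and is drawn with one defined configuration. Its Si7 bears C6, a methyl group and two hydrogens.

Only the level of the energy changes: the geometries are those of B3LYP-D3(BJ)/def2-SVP; the energies are electronic, in the gas phase; each reaction energy is taken between the separate, relaxed molecules of the two sides. This step's reaction energy reads -69.1 kcal/mol at B3LYP-D3(BJ)/def2-SVP and -64.2 kcal/mol at B3LYP-D3(BJ)/def2-TZVP: a shift of +4.9 kcal/mol. Among the 39 steps counted for this class, shifts run from +3.0 kcal/mol to +4.9 kcal/mol in eight cases of ten, with a median of +4.1 kcal/mol; among those counted, this step lies at the upper end of that span. On a further step of the class, its reaction energy at B3LYP-D3(BJ)/def2-SVP plus 4.1 kcal/mol stands for the one at B3LYP-D3(BJ)/def2-TZVP, with a margin of 1.1 kcal/mol, as far as that span reaches from the median; what the margin covers is the shift's spread among the counted steps, not the error of either level. Worked on this step, -69.1 kcal/mol plus 4.1 kcal/mol makes -65.0 kcal/mol, against -64.2 kcal/mol at B3LYP-D3(BJ)/def2-TZVP, 0.8 kcal/mol away, inside the margin.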